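`CC[N+:7](=[CH2:9])[O-:8].COC(=O)[C:2](C(F)(F)F)=[O:5]`

Which bonds must be made and broken among C9, N7, O8, C2 and O5 in `CC[N+:7](=[CH2:9])[O-:8].COC(=O)[C:2](C(F)(F)F)=[O:5]>>CC[N:7]1[CH2:9][O:5][C@@:2](C(=O)OC)(C(F)(F)F)[O:8]1`? As drawn, from left to right, this step is a 1,3-dipolar cycloaddition of a nitrone to a carbonyl group.

Two bonds form. C9-O5 joins the methylene carbon of the nitrone to the carbonyl oxygen of its partner, and O8-C2 joins the nitrone oxygen to the carbonyl carbon. C9-N7 drops to a single bond. O5-C2 drops to a single bond as well. No pair of bonded atoms separates.

What does the nitrone `[CH2:9]=[N+:7]([O-:8])CC` bring to this? Its nitrogen, N7, carries a formal positive charge and an ethyl group. O8 carries a formal negative charge and is singly bonded to N7. C9 is a methylene carbon with two hydrogens and no other substituent.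

What stands at the reacting carbon of the carbonyl partner `COC(=O)[C:2](=[O:5])C(F)(F)F`? C2 bears a trifluoromethyl group and a methoxycarbonyl group, the latter a methyl ester, and it is doubly bonded to O5.

What is the product `CC[N:7]1[CH2:9][O:5][C@@:2](C(=O)OC)(C(F)(F)F)[O:8]1`? It is one neutral molecule with a five-membered ring, in which N7, C9, O5, C2 and O8 stand in that order and O8 closes back onto N7. Neither formal charge remains. N7 now has three single bonds, to the ethyl group, C9 and O8. C2 has four single bonds, to two ring oxygens, the trifluoromethyl group and the methoxycarbonyl group, and it is drawn as a stereocentre with one configuration.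

Electronic energies in the gas phase are used throughout; one set of geometries, optimised at B3LYP-D3(BJ)/def2-SVP, serves both levels; a reaction energy is the difference between the separate, relaxed molecules of the two sides.

The reaction energy of this step is -25.4 kcal/mol at B3LYP-D3(BJ)/def2-SVP, -28.9 kcal/mol at ωB97M-V/def2-TZVP; the shift is -3.5 kcal/mol.

Among the 36 steps counted for this class, the same change of level shifts the reaction energy by -4.2 kcal/mol in the median, by -6.9 kcal/mol to -3.0 kcal/mol in eight of ten; this step is among those counted and lies inside that span.

For a further step of this class, the reaction energy at ωB97M-V/def2-TZVP is estimated as the one at B3LYP-D3(BJ)/def2-SVP less 4.2 kcal/mol, give or take 2.7 kcal/mol, as far as that span reaches from the median; it is the shift's spread that the margin measures: how near either level comes to the true value is another matter.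

Applied to this step, the rule turns -25.4 kcal/mol into -29.6 kcal/mol (less 4.2 kcal/mol); the value computed at ωB97M-V/def2-TZVP is -28.9 kcal/mol, 0.7 kcal/mol away, inside the margin.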